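We start with what the drawing gives us: `C1CC1[N+:6](=[CH2:9])[O-:4].CCOC(=O)C[C:5]#[CH:7]>>CCOC(=O)C[C:5]1=[CH:7][CH2:9][N:6](C2CC2)[O:4]1`. On the left, N6 carries a cyclopropyl group, the oxygen O4 and the methylene end C9. In the alkyne, C7 is the terminal carbon and C5 the internal one, and C5 bears the chain we are changing. Here the chain is one methylene and then an ethyl ester: this is the ethoxycarbonyl member. Its partner on the board is `C1CC1[N+:6](=[CH2:9])[O-:4].COC(=O)CC[C:5]#[CH:7]>>COC(=O)CC[C:5]1=[CH:7][CH2:9][N:6](C2CC2)[O:4]1`, the (methoxycarbonyl)methyl member, with two methylenes and then a methyl ester. Two bonds form, C9-C7 and O4-C5, and the drawn product has a five-membered ring of C5, C7, C9, N6 and O4. The change sits on C5, an atom that gains a bond, and the ester carbonyl stands one saturated carbon from C5 in the first member and two in the second.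

The forecaster reasoned that neither ester was conjugated with the triple bond. It expected inductive withdrawal to fade with each saturated carbon. The closer ester of the ethoxycarbonyl member should lower the empty orbital of the alkyne a little further. The forecaster judged that an ester insulated by a saturated carbon would have a small effect. The ethoxycarbonyl member should be marginally easier, yet the two barriers should fall close together.

Unless something else is named, an energy here is an electronic energy at ωB97M-V/def2-TZVP on geometries from B3LYP-D3(BJ)/def2-SVP in the gas phase and a barrier is counted from the separated molecules. Now the two barriers: the blind forecast that the two barriers would come out about the same does not hold: the barrier in electronic energy above the separated molecules at ωB97M-V/def2-TZVP//B3LYP-D3(BJ)/def2-SVP in the gas phase for the (methoxycarbonyl)methyl member, 12.6 kcal/mol, is higher than that for the ethoxycarbonyl member, 10.8 kcal/mol. The blind forecast of 0.6 kcal/mol for the gap between the two barriers in electronic energy above the separated molecules at ωB97M-V/def2-TZVP//B3LYP-D3(BJ)/def2-SVP in the gas phase came out 1.2 kcal/mol too small. In the calculation, the barrier in electronic energy above the separated molecules at ωB97M-V/def2-TZVP//B3LYP-D3(BJ)/def2-SVP in the gas phase of the ethoxycarbonyl member lies 1.8 kcal/mol below that of the (methoxycarbonyl)methyl member.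

Let us look at each transition state in turn. The chain stands on C5. The next bond to ask about is O4-C5. In the optimised structures, O4-C5 at the transition state of the ethoxycarbonyl member, 2.17 Å, is shorter than that bond at the transition state of the (methoxycarbonyl)methyl member, 2.21 Å. Then the other new bond, at the terminal carbon C7: C9-C7 at the transition state of the ethoxycarbonyl member, 2.12 Å, is longer than that bond at the transition state of the (methoxycarbonyl)methyl member, 2.08 Å.

Before we ask how much of each bond change has happened at the saddle point, we fix one convention: the bond orders are of Wiberg's kind, in the IAO basis, at B3LYP-D3(BJ)/def2-SVP. Across the pair, the two members are about the same in the mean share of their change in bond order that the two forming bonds have made and the synchronicity, all at the transition state. As for the place of the saddle point on the path, the transition state is early in both members.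

Now we go to the end of the step. In the computed end points, the reaction energy in electronic energy between the separate, relaxed molecules of the two sides at ωB97M-V/def2-TZVP//B3LYP-D3(BJ)/def2-SVP in the gas phase for the (methoxycarbonyl)methyl member, -52.7 kcal/mol, is higher than that for the ethoxycarbonyl member, -54.6 kcal/mol. Back to the barriers for a last look: the barrier in electronic energy above the separated molecules at B3LYP-D3(BJ)/def2-SVP in the gas phase for the (methoxycarbonyl)methyl member, 6.3 kcal/mol, is higher than that for the ethoxycarbonyl member, 4.8 kcal/mol.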